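Read as drawn, `CC(C)/[CH:4]=[S+:5]/[O-:9].Fc1ccccc1[CH:3]=[CH2:2]>>CC(C)[C@@H:4]1[S:5][O:9][C@H:3](c2ccccc2F)[CH2:2]1` and `CC(C)/[CH:4]=[S+:5]/[O-:9].c1coc([CH:3]=[CH2:2])c1>>CC(C)[C@@H:4]1[S:5][O:9][C@H:3](c2ccco2)[CH2:2]1` share one partner, with an isopropyl group on C4, and differ in the group on C3: 2-fluorophenyl in one, 2-furyl in the other. That shared partner, `CC(C)/[CH:4]=[S+:5]/[O-:9]`, carries S5 between C4 and O9, with a formal positive charge on S5 and a formal negative charge on O9. Both alkenes, `[CH2:2]=[CH:3]c1ccccc1F` and `[CH2:2]=[CH:3]c1ccco1`, end in an unsubstituted methylene, C2. In the 2-fluorophenyl group the fluorine stands ortho to the ring carbon bonded to C3, and in the 2-furyl group the ring oxygen stands next to the corresponding ring carbon. Two bonds form, C4-C2 and O9-C3, and close a ring of five atoms with S5 in it. C2-C3 and C4-S5 each drop to a single bond. The group that varies thus sits directly on an atom that gains a bond.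

The forecaster reasoned that C4-C2 would form ahead of O9-C3 and that positive character would pile up on C3. It reasoned that the 2-furyl group should push electron density into C3 through its ring oxygen. The 2-fluorophenyl group would do the opposite on balance, with the ortho fluorine withdrawing inductively. The forecaster concluded that donation from the alkene into the partner should control the step. It expected the 2-furyl member to have the lower barrier and guessed a figure for the gap.

What follows is electronic energy at ωB97M-V/def2-TZVP on geometries from B3LYP-D3(BJ)/def2-SVP in the gas phase wherever nothing else is named, with each barrier counted from the separated molecules. On the order of the two members, the blind forecast that the 2-furyl member would have the lower barrier holds: the barrier in electronic energy above the separated molecules at ωB97M-V/def2-TZVP//B3LYP-D3(BJ)/def2-SVP in the gas phase for the 2-fluorophenyl member, 15.4 kcal/mol, is higher than that for the 2-furyl member, 13.9 kcal/mol. The blind forecast of 2.5 kcal/mol for the gap by which the 2-furyl member would lie below the other, both barriers taken in electronic energy above the separated molecules at ωB97M-V/def2-TZVP//B3LYP-D3(BJ)/def2-SVP in the gas phase, came out 1.0 kcal/mol too large, which counts as a hit. In the calculation, the barrier in electronic energy above the separated molecules at ωB97M-V/def2-TZVP//B3LYP-D3(BJ)/def2-SVP in the gas phase of the 2-fluorophenyl member lies 1.5 kcal/mol above that of the 2-furyl member. Beside these energies stands a second pair: the barrier in electronic energy above the separated molecules at B3LYP-D3(BJ)/def2-SVP in the gas phase for the 2-furyl member, 3.0 kcal/mol, and that for the 2-fluorophenyl member, 3.8 kcal/mol, are about the same.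

The transition states come next. The varied group stands on C3, and the bond to ask about is O9-C3. In the optimised structures, O9-C3 at the transition state of the 2-furyl member, 2.75 Å, is longer than that bond at the transition state of the 2-fluorophenyl member, 2.48 Å. The bond orders are of Wiberg's kind, in the IAO basis, at B3LYP-D3(BJ)/def2-SVP. By that measure, the share of its change in bond order that O9-C3 has made at the transition state of the 2-furyl member, 12%, is smaller than that at the transition state of the 2-fluorophenyl member, 19%. The other new bond is C4-C2, at the far end of the alkene, and here the two members are about the same in the C4-C2 distance and the share of its change in bond order that C4-C2 has made, all at the transition state. Within each member, at the transition state of the 2-furyl member, C4-C2 is further along than O9-C3, and C4-C2 is further along than O9-C3 at the transition state of the 2-fluorophenyl member. On the position along the path, the transition state is early in both members. For the end of the step, where the ring is closed, the reaction energy in electronic energy between the separate, relaxed molecules of the two sides at ωB97M-V/def2-TZVP//B3LYP-D3(BJ)/def2-SVP in the gas phase for the 2-furyl member, -32.8 kcal/mol, is higher than that for the 2-fluorophenyl member, -36.7 kcal/mol.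

Which O9-C3 distance goes with the lower barrier in this pair?

In this pair the lower barrier in electronic energy above the separated molecules at ωB97M-V/def2-TZVP//B3LYP-D3(BJ)/def2-SVP in the gas phase goes with the longer O9-C3 distance at the transition state.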